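`[CH:9]#[N+:8][CH2-:7].C1COC(C[C:1]#[CH:3])O1>>C1COC(C[C:1]2=[CH:3][CH2:7][N:8]=[CH:9]2)O1` is the 1,3-dioxolan-2-yl member, and `[CH:9]#[N+:8][CH2-:7].c1ccc(CC[C:1]#[CH:3])cc1>>c1ccc(CC[C:1]2=[CH:3][CH2:7][N:8]=[CH:9]2)cc1` is the benzyl member.

Read from left to right, both reactions drawn here are of one class: each is a 1,3-dipolar cycloaddition of a nitrile ylide to an alkyne.

The single change between the two structures lies in the alkyne: the 1,3-dioxolan-2-yl member carries a 1,3-dioxolan-2-yl group where the benzyl member carries a benzyl group. In both alkynes the triple bond is terminal: C3 bears a hydrogen, and C1 bears a methylene carbon, to which the changed group is attached. That methylene separates the group from C1, so the group stands not on a reacting atom but on an atom next to one. The 1,3-dioxolan-2-yl group is a saturated five-membered ring with two oxygen atoms, joined through the carbon between them; the benzyl group is a methylene carbon carrying a phenyl ring. The partner is the same in both members: the nitrile ylide, a chain of three atoms in which C9 bears a hydrogen and is triple-bonded to the positively charged N8, and N8 is bonded to C7, a methylene carbon with the negative formal charge. Two bonds form, C9-C1 and C7-C3, and no bond breaks. C1-C3, a triple bond in the alkyne, is a double bond in the product. Each product holds a five-membered ring of C1, C3, C7, N8 and C9, in which N8 and C9 are doubly bonded; the changed group hangs from C1 through the methylene.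

Each structure is the one optimised at B3LYP-D3(BJ)/def2-SVP, whatever the level of its energy; every barrier below is an electronic energy in the gas phase; a gap is called only where it is larger than 1.0 kcal/mol; the zero of both barriers is the separated molecules.

The 1,3-dioxolan-2-yl member comes to a barrier of 7.8 kcal/mol at B3LYP-D3(BJ)/def2-SVP, the benzyl member to one of 5.4 kcal/mol: the benzyl member has the lower barrier, by 2.4 kcal/mol.

For the 1,3-dioxolan-2-yl member the barrier at B3LYP-D3(BJ)/def2-TZVP is 8.8 kcal/mol, for the benzyl member it is 7.3 kcal/mol: the benzyl member has the lower barrier, by 1.5 kcal/mol.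

The 1,3-dioxolan-2-yl member's barrier moves by +1.0 kcal/mol from B3LYP-D3(BJ)/def2-SVP to B3LYP-D3(BJ)/def2-TZVP, the benzyl member's by +1.9 kcal/mol; the gap, the benzyl member's barrier less the 1,3-dioxolan-2-yl member's, goes from -2.4 kcal/mol to -1.5 kcal/mol: a move of 0.9 kcal/mol.

Among 136 counted pairs that 153 reactions of the class form, barriers move by 1.6 kcal/mol in the median, gaps by 0.3 kcal/mol, each taken without its sign; in eight of ten pairs the gap moves by 0.6 kcal/mol at most; 99 of the pairs have a gap that is called at B3LYP-D3(BJ)/def2-SVP: at B3LYP-D3(BJ)/def2-TZVP the order is kept in 87 of these, turned round in none and too close to call in 12; this pair is one of those counted.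

Where a further pair of the class comes in, the gap at B3LYP-D3(BJ)/def2-SVP stands for the gap at B3LYP-D3(BJ)/def2-TZVP, give or take 0.6 kcal/mol in eight cases of ten; a single barrier is another matter: its median move, 1.6 kcal/mol, is at least twice the gap's, 0.3 kcal/mol; how true either level is lies outside these numbers.

This pair's gap moves by 0.9 kcal/mol, beyond the allowance of 0.6 kcal/mol; the pair's order holds: the benzyl member has the lower barrier at B3LYP-D3(BJ)/def2-SVP and at B3LYP-D3(BJ)/def2-TZVP.

How often such an estimate holds was counted on some computed cases of the class; for further cases it may hold less often.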